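In the cage on the left of `CC1(C)[C@@H](C=O)[C@H:4]2[CH:1]=[N:5][C@@H:6]1[N:7]=[N:9]2>>CC1(C)[C@@H](C=O)[CH:4]=[CH:1][N:5]=[CH:6]1.[N:9]#[N:7]`, C4 is joined to the carbon that bears the formyl group, and C6 is joined to the carbon that bears two methyl groups. C4 and C6 each carry one hydrogen. Three bridges run between these two atoms. One is made of N9 and N7 with a double bond between them, one is made of C1 and N5 with a double bond between them, and one is made of the two substituted carbons. N9 and C1 sit on C4, while N7 and N5 sit on C6. The ring on the right has six atoms, and a molecule of dinitrogen stands beside it.

As drawn, from left to right, this step is a retro-Diels-Alder loss of dinitrogen from the bicyclic adduct of an azine and an alkene.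

As drawn, C4-N9 and N7-C6 break. C4-C1 and C6-N5 rise to double bonds, N5-C1 drops to a single bond, and N9-N7 rises to a triple bond.

The forecaster judged that a cage of this kind should need heating but no forcing conditions. It reasoned that the double bond between C1 and N5 was placed properly for the loss of nitrogen. The forecaster reasoned that the new triple bond and the opening of the cage should make the reaction strongly downhill.

For what follows, the level is ωB97M-V/def2-TZVP//B3LYP-D3(BJ)/def2-SVP in the gas phase and the energies are given in electronic energy, unless something else is named; a barrier is counted from the reactant at its lowest located minimum. The calculation gives a barrier in electronic energy above the reactant at its lowest located minimum at ωB97M-V/def2-TZVP//B3LYP-D3(BJ)/def2-SVP in the gas phase that comes to 12.1 kcal/mol. On the height of this climb, the blind forecast of 30.0 kcal/mol for the barrier in electronic energy above the reactant at its lowest located minimum at ωB97M-V/def2-TZVP//B3LYP-D3(BJ)/def2-SVP in the gas phase was 17.9 kcal/mol too high.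

A chemist planning a reaction meets several numbers for this one saddle point, each correct in its own terms. The next kind of energy brings a barrier in electronic energy with zero-point energy above the reactant at its lowest located minimum at ωB97M-V/def2-TZVP//B3LYP-D3(BJ)/def2-SVP in the gas phase that comes to 10.2 kcal/mol. The enthalpy of activation is the heat content of the saddle point minus that of the reactant, with vibrational and thermal terms counted in. Here the calculation has a barrier in enthalpy above the reactant at its lowest located minimum at ωB97M-V/def2-TZVP//B3LYP-D3(BJ)/def2-SVP in the gas phase that comes to 10.5 kcal/mol. Free energy comes next, with a barrier in free energy (harmonic, 1 atm) above the reactant at its lowest located minimum at ωB97M-V/def2-TZVP//B3LYP-D3(BJ)/def2-SVP in the gas phase that comes to 9.6 kcal/mol. The treatment of the low modes brings a barrier in free energy (low modes after Grimme, 1 atm) above the reactant at its lowest located minimum at ωB97M-V/def2-TZVP//B3LYP-D3(BJ)/def2-SVP in the gas phase that comes to 9.9 kcal/mol. The change of standard state brings a barrier in free energy (harmonic, 1 M) above the reactant at its lowest located minimum at ωB97M-V/def2-TZVP//B3LYP-D3(BJ)/def2-SVP in the gas phase that comes to 9.6 kcal/mol and a barrier in free energy (low modes after Grimme, 1 M) above the reactant at its lowest located minimum at ωB97M-V/def2-TZVP//B3LYP-D3(BJ)/def2-SVP in the gas phase that comes to 9.9 kcal/mol.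

From where is the climb counted? All the figures so far share one zero. The path itself starts at a minimum of its own. The calculation shows a barrier in electronic energy above the minimum at the reactant end of the path at ωB97M-V/def2-TZVP//B3LYP-D3(BJ)/def2-SVP in the gas phase that comes to 10.5 kcal/mol.

Now to where the step leads. The path has a reaction energy of -35.9 kcal/mol in electronic energy between the minima at the two ends of the path at ωB97M-V/def2-TZVP//B3LYP-D3(BJ)/def2-SVP in the gas phase. The path also has a reaction energy of -33.6 kcal/mol in electronic energy between the minima at the two ends of the path at B3LYP-D3(BJ)/def2-SVP in the gas phase. The step shows a reaction energy of -33.6 kcal/mol in electronic energy between the separate, relaxed molecules of the two sides at ωB97M-V/def2-TZVP//B3LYP-D3(BJ)/def2-SVP in the gas phase. The blind forecast of -40.0 kcal/mol for the reaction energy in electronic energy between the separate, relaxed molecules of the two sides at ωB97M-V/def2-TZVP//B3LYP-D3(BJ)/def2-SVP in the gas phase was 6.4 kcal/mol too low.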